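Let us put `Fc1ccccc1[C:8](=[CH2:6])/[CH:2]=[CH:7]\[CH3:5]` on the board and read what sits where. C8 carries the fluorophenyl ring, with the fluorine on the ring carbon next to the point of attachment. C8 is doubly bonded to the methylene end C6 and singly bonded to C2. C2 is doubly bonded to C7, and C7 carries the methyl carbon C5, which holds H5. The chain of carbons we care about runs C6, C8, C2, C7, C5.

Now the other side, `Fc1ccccc1/[C:8]([CH3:6])=[CH:2]/[CH:7]=[CH2:5]`. H5 has left C5 and stands on C6. In bond terms, H5-C5 breaks and H5-C6 forms. The carbon chain redraws itself around that transfer. C8-C6 drops to a single bond and C7-C2 drops to a single bond. C2-C8 rises to a double bond and C5-C7 rises to a double bond. We begin with a methyl group at C5 and a methylene at C6, and we end with a methylene at C5 and a methyl group at C6. The fluorophenyl ring stays on C8 throughout and none of its own bonds are redrawn.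

What do we want to know? How high is the saddle point for this hydrogen transfer? And how far does the answer differ when we keep the same optimised structures and take single points at other levels?

A word on conventions before any energy goes on the board: what follows is electronic energy at B3LYP-D3(BJ)/def2-SVP in the gas phase wherever nothing else is named, with each barrier counted from the reactant at its lowest located minimum.

For the geometry's own level, we write down a 33.0 kcal/mol barrier in electronic energy above the reactant at its lowest located minimum at B3LYP-D3(BJ)/def2-SVP in the gas phase. Beside it goes a 31.2 kcal/mol barrier in electronic energy above the reactant at its lowest located minimum at PBE0-D3(BJ)/def2-SVP//B3LYP-D3(BJ)/def2-SVP in the gas phase. The third entry on the board is a 36.5 kcal/mol barrier in electronic energy above the reactant at its lowest located minimum at ωB97X-D/6-311+G(d,p)//B3LYP-D3(BJ)/def2-SVP in the gas phase. The fourth is a 36.6 kcal/mol barrier in electronic energy above the reactant at its lowest located minimum at ωB97X-D/def2-TZVP//B3LYP-D3(BJ)/def2-SVP in the gas phase.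

Next, the two sides of the equation. The calculation finds a -2.8 kcal/mol reaction energy in electronic energy between the separate, relaxed molecules of the two sides at B3LYP-D3(BJ)/def2-SVP in the gas phase. In the same order of levels we then have a -2.9 kcal/mol reaction energy in electronic energy between the separate, relaxed molecules of the two sides at PBE0-D3(BJ)/def2-SVP//B3LYP-D3(BJ)/def2-SVP in the gas phase. After that we note a -2.2 kcal/mol reaction energy in electronic energy between the separate, relaxed molecules of the two sides at ωB97X-D/6-311+G(d,p)//B3LYP-D3(BJ)/def2-SVP in the gas phase. The row closes with a -2.4 kcal/mol reaction energy in electronic energy between the separate, relaxed molecules of the two sides at ωB97X-D/def2-TZVP//B3LYP-D3(BJ)/def2-SVP in the gas phase.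

Now the shifts against the geometry's own level, one at a time. Going from B3LYP-D3(BJ)/def2-SVP to PBE0-D3(BJ)/def2-SVP//B3LYP-D3(BJ)/def2-SVP, in electronic energy in the gas phase, lowers the barrier, counted from the reactant at its lowest located minimum, by 1.9 kcal/mol. Going from B3LYP-D3(BJ)/def2-SVP to ωB97X-D/6-311+G(d,p)//B3LYP-D3(BJ)/def2-SVP, in electronic energy in the gas phase, raises the barrier, counted from the reactant at its lowest located minimum, by 3.5 kcal/mol. Going from B3LYP-D3(BJ)/def2-SVP to ωB97X-D/def2-TZVP//B3LYP-D3(BJ)/def2-SVP, in electronic energy in the gas phase, raises the barrier, counted from the reactant at its lowest located minimum, by 3.5 kcal/mol.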